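Bonds to track in `c1coc(-[c:9]2nc[cH:5][n:4][n:8]2)c1.COB(OC)[C:7]#[CH:1]>>COB(OC)[c:7]1[cH:5]cn[c:9](-c2ccco2)[cH:1]1.[N:4]#[N:8]`: C9-C1 and C5-C7 form, C9-N8 and N4-C5 break. On the left, `c1coc(-[c:9]2nc[cH:5][n:4][n:8]2)c1` is a six-membered ring with three nitrogens. Its C9 carries the furan ring. The partner `[CH:1]#[C:7]B(OC)OC` is a terminal alkyne, with boron and its two methoxy groups on C7 and a hydrogen on C1. On the right stands `COB(OC)[c:7]1[cH:5]cn[c:9](-c2ccco2)[cH:1]1`, a six-membered ring with one nitrogen. It holds C1, C7, C5 and C9; boron stays on C7, the furan ring stays on C9, and N4 and N8 depart as `N#N`.

Open questions for these notes: do the ring closure and the nitrogen loss belong to one kinetic step, or does a bicyclic adduct stop the path as an intermediate? How high is the saddle point, and how many numbers can honestly be called its barrier?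

The step drawn here, read from left to right, is a Diels-Alder reaction of a triazine or pyridazine with an alkyne in which dinitrogen leaves in the same kinetic step. From the saddle point the path followed at this level leads down to the aromatic ring and dinitrogen and passes the bicyclic adduct's geometry without stopping at a minimum.

For the height I need a convention: here the level is ωB97M-V/def2-TZVP//B3LYP-D3(BJ)/def2-SVP in the gas phase, energies are told in electronic energy and a barrier is measured from the separated molecules, save where something else is named. The starting number for the saddle point is a barrier of 21.8 kcal/mol in electronic energy above the separated molecules at ωB97M-V/def2-TZVP//B3LYP-D3(BJ)/def2-SVP in the gas phase. That number holds the electronic part alone, and the other terms go on one at a time.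

Zero-point energy is the vibrational energy that a molecule holds even in its lowest vibrational state. With this term included, the calculation has a barrier of 22.5 kcal/mol in electronic energy with zero-point energy above the separated molecules at ωB97M-V/def2-TZVP//B3LYP-D3(BJ)/def2-SVP in the gas phase. As a check, at B3LYP-D3(BJ)/def2-SVP in the gas phase, electronic energy with zero-point energy in place of electronic energy moves the barrier, counted from the separated molecules, by 0.7 kcal/mol: the two values count as about the same. Enthalpy is next, and the saddle point carries a barrier of 22.0 kcal/mol in enthalpy above the separated molecules at ωB97M-V/def2-TZVP//B3LYP-D3(BJ)/def2-SVP in the gas phase.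

Free energy comes after that, with a barrier of 35.9 kcal/mol in free energy (harmonic, 1 atm) above the separated molecules at ωB97M-V/def2-TZVP//B3LYP-D3(BJ)/def2-SVP in the gas phase. As a cross-check of the same swap, at B3LYP-D3(BJ)/def2-SVP in the gas phase, free energy (harmonic, 1 atm) in place of electronic energy raises the barrier, counted from the separated molecules, by 14.1 kcal/mol. Changing how the low modes are treated leaves me with a barrier of 37.0 kcal/mol in free energy (low modes after Grimme, 1 atm) above the separated molecules at ωB97M-V/def2-TZVP//B3LYP-D3(BJ)/def2-SVP in the gas phase.

The standard state is the last switch on my list. The harmonic route then gives a barrier of 34.0 kcal/mol in free energy (harmonic, 1 M) above the separated molecules at ωB97M-V/def2-TZVP//B3LYP-D3(BJ)/def2-SVP in the gas phase. The other route for the low modes gives a barrier of 35.1 kcal/mol in free energy (low modes after Grimme, 1 M) above the separated molecules at ωB97M-V/def2-TZVP//B3LYP-D3(BJ)/def2-SVP in the gas phase.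

Now where the step leads. The step shows a -88.5 kcal/mol reaction energy in electronic energy between the minima at the two ends of the path at ωB97M-V/def2-TZVP//B3LYP-D3(BJ)/def2-SVP in the gas phase. It also has a -84.7 kcal/mol reaction energy in electronic energy between the minima at the two ends of the path at B3LYP-D3(BJ)/def2-SVP in the gas phase.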